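In `C[C:8](=[O:6])[CH:2]=[C:4]=[O:9].CC[C:5]#[CH:7]>>CC[c:5]1[c:4](=[O:9])[cH:2][c:8](C)[o:6][cH:7]1` the bonds to make are O6-C7 and C4-C5, and the rest of the work is changes of order in bonds already there, with no atom pair coming apart. The step drawn here, read from left to right, is a [4+2] cycloaddition of an alpha-oxoketene with an alkyne to a 4H-pyran-4-one.

Start with the oxoketene, `C[C:8](=[O:6])[CH:2]=[C:4]=[O:9]`. Its backbone runs from a methyl group through C8 and C2 to C4. C8 is a ketone carbon: it carries the methyl group and a double bond to O6. C2 carries one hydrogen and has a double bond to C4. C4 is the ketene carbon, with a second double bond to O9, so it has two neighbours and no hydrogen. The chain O6, C8, C2, C4 is the four-atom part of the ring to come, with O6 at one end and C4 at the other.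

The partner, `[CH:7]#[C:5]CC`, is a terminal alkyne: C7 carries one hydrogen, C5 carries an ethyl group, and a triple bond joins them. The two ends of the alkyne differ, so the drawn product stands for one particular pairing: O6 goes to the hydrogen-bearing C7, and C4 goes to the ethyl-bearing C5.

Within the old skeletons, C7-C5 goes from a triple to a double bond. O6-C8 drops to a single bond, C2-C4 drops to a single bond, and C8-C2 rises to a double bond.

What is new in `CC[c:5]1[cH:7][o:6][c:8](C)[cH:2][c:4]1=[O:9]` is the six-membered ring closed by the two new bonds, with O6 now a ring oxygen between C7 and C8, and O9 a carbonyl oxygen on the ring carbon C4, next to the ethyl-bearing C5.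

Electronic energies in the gas phase, barriers from the separated molecules; both levels on geometries from B3LYP-D3(BJ)/def2-SVP. At B3LYP-D3(BJ)/def2-SVP this step's barrier is 15.5 kcal/mol, at ωB97M-V/def2-TZVP 24.0 kcal/mol: a move by +8.5 kcal/mol. For that change the class's median is +7.3 kcal/mol over 47 steps computed alike; eight of ten lie between +6.1 kcal/mol and +8.3 kcal/mol; this step lies over the upper end of that span. The barrier at B3LYP-D3(BJ)/def2-SVP with the class's median added came within 1.2 kcal/mol of the barrier at ωB97M-V/def2-TZVP in eight of ten or more of these steps: allow for as much on a next step of the class. Held against this step: the sum, 22.8 kcal/mol, lies 1.2 kcal/mol from the barrier at ωB97M-V/def2-TZVP, 24.0 kcal/mol: inside the allowance.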